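In `C[Se@@:2](=[O:3])[CH2:6][CH2:5]C(F)(F)F>>C[Se:2][OH:3].FC(F)(F)[CH:5]=[CH2:6]`, selenium Se2 carries a methyl group, the doubly bonded oxygen O3 and the methylene carbon C6, and it is drawn as a stereocentre; the neighbouring carbon C5 carries the trifluoromethyl group and two hydrogens, one of them H5. The step drawn here, read from left to right, is a selenoxide syn elimination. The reactant `C[Se@@:2](=[O:3])[CH2:6][CH2:5]C(F)(F)F` is a selenoxide, and the two products are the selenenic acid `C[Se:2][OH:3]` and the alkene `[CH2:6]=[CH:5]C(F)(F)F`. The H5-O3 bond forms and the H5-C5 bond breaks, and the C6-Se2 bond breaks in the same step. C5-C6 rises to a double bond and Se2-O3 drops to a single bond. At the saddle point, Se2, O3, H5, C5 and C6 form a ring of five atoms. In the alkene, the trifluoromethyl group stands on C5 and C6 is the methylene end. Every structure stays as optimised in the gas phase; a solvent model changes the energy alone; one level serves throughout, B3LYP-D3(BJ)/def2-SVP, and the energies are electronic; every barrier is taken from the reactant at its lowest located minimum. This step has a barrier of 17.9 kcal/mol in a conductor-like polarizable continuum model of acetonitrile and one of 17.6 kcal/mol in the SMD (solvation model based on density) continuum model of acetonitrile: a change of -0.3 kcal/mol. Taking the 148 counted steps of the class together, a median shift of -0.4 kcal/mol is found, and a span of -0.7 kcal/mol to -0.1 kcal/mol for eight of ten; this step is one of the counted; it lies within that span. With a further step of the class in view, the barrier in the SMD model of acetonitrile is estimated as the one in the conductor-like model of acetonitrile less 0.4 kcal/mol; the margin that goes with the estimate is 0.3 kcal/mol, the span's greatest distance from the median; the margin tells how well the one model's barrier can stand in for the other's, nothing on either model's accuracy; with 0.3 kcal/mol of margin on 0.4 kcal/mol, eight cases of ten share the sign of the shift, while its size runs from -0.7 kcal/mol to -0.1 kcal/mol: which way is settled, how far is not. Carried out on this step, the rule gives 17.9 kcal/mol less 0.4 kcal/mol, that is 17.5 kcal/mol, while the SMD model of acetonitrile gives 17.6 kcal/mol, and that leaves 0.1 kcal/mol, inside the margin; with nothing taken off the gap would be 0.3 kcal/mol.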